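Student: What changes in these two molecules when they react, and how high is the barrier?

Tutor: Let us begin with the drawing, because the structures already tell us a good deal: `COC(=O)[CH:2]=[N+:7]=[N-:1].C[C:4]#[C:9]C=O>>COC(=O)[C@H:2]1[N:7]=[N:1][C:4](C)=[C:9]1C=O`. Take the left-hand partner with the nitrogens. C2 carries the ester group and one hydrogen, and it is joined to N7, which is joined in turn to the terminal N1. N7 bears the formal positive charge and N1 the formal negative charge. Now the alkyne. C4 and C9 are the two ends of its triple bond: C4 carries a methyl group and C9 carries an aldehyde group.

Next, compare this with the right-hand side. C2 is now bonded to C9 and N1 to C4, so C2-C9 and N1-C4 are the two new bonds. The drawn product holds a ring of five atoms: C2, N7, N1, C4 and C9. C2-N7 drops to a single bond, and the triple bond between C4 and C9 becomes a double bond. N7 and N1 stay joined to each other, and the formal charges are gone. C2 keeps its hydrogen and its ester group, so it now has four different neighbours. The methyl group stays on C4 and the aldehyde group stays on C9.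

The step drawn here, read from left to right, is a 1,3-dipolar cycloaddition of a diazo compound to an alkyne.

Now to the calculation. Throughout, bond orders are Wiberg bond orders in the IAO basis. Likewise, energies are given in electronic energy at B3LYP-D3(BJ)/def2-SVP in the gas phase and a barrier is counted from the complex of the two partners, unless something else is named.

Along the path the bonds change in one stage. Where on that path does the transition state lie? The transition state comes at 34% of the stretch of the path in which the bonds change. How far have the changes come there? Judged by how far the bond changes have come at the transition state, 28% on average (under 40% early, over 60% late), the transition state is early; the per cent of the stretch says where it lies on the way, which is another measure.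

Now look at the two pairs of atoms, C2 with C9 and N1 with C4: once 34% of the stretch of the path in which the bonds change lies behind, the electronic energy at B3LYP-D3(BJ)/def2-SVP in the gas phase has come to 22.0 kcal/mol above the complex of the two partners; C2-C9 measures 2.21 Å (bond order 0.32), N1-C4 measures 2.28 Å (0.27).

How high is the barrier? The calculation finds a barrier of 22.0 kcal/mol above the complex of the two partners, in electronic energy at B3LYP-D3(BJ)/def2-SVP in the gas phase. Beside it stands a barrier of 23.7 kcal/mol above the complex of the two partners, in electronic energy at ωB97M-V/def2-TZVP//B3LYP-D3(BJ)/def2-SVP in the gas phase.

Let us turn to C2-C9 and N1-C4 once more: once 100% of the stretch of the path in which the bonds change lies behind, the electronic energy at B3LYP-D3(BJ)/def2-SVP in the gas phase has come to 30.2 kcal/mol below the complex of the two partners; C2-C9 measures 1.54 Å (bond order 0.97), N1-C4 measures 1.53 Å (1.00).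

At 100% of that stretch the path is not yet at its end: the energy there lies 9.1 kcal/mol above the minimum at the product end of the path. The calculation gives a -39.3 kcal/mol reaction energy between the minima at the two ends of the path, in electronic energy at B3LYP-D3(BJ)/def2-SVP in the gas phase.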